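`CO[C@@H:5]1[C:8](=O)[CH:7]=[C:2]1c1cccnc1`

Look at the groups. C5 carries a methoxy group and one hydrogen, is drawn as a stereocentre, and stands next to the carbonyl carbon C8. C2 carries a pyridine ring, joined through a carbon with one ring atom between it and the ring nitrogen. C7, the double-bond partner of C2, carries one hydrogen. The reaction as drawn is `CO[C@@H:5]1[C:8](=O)[CH:7]=[C:2]1c1cccnc1>>CO/[CH:5]=[C:2](\c1cccnc1)[CH:7]=[C:8]=O`. The reactant is a four-membered ring that holds a ketone and one carbon-carbon double bond. The step drawn here, read from left to right, is an electrocyclic ring opening of a cyclobutenone to a vinylketene.

On the product side C8-C5 breaks and the ring is gone. C8-C7 rises to a double bond, and C8 becomes the central carbon of the ketene end, double-bonded to C7 on one side and to its oxygen on the other. C7-C2 drops to a single bond. C2-C5 rises to a double bond. The product is an open chain with the methoxy group on C5 at one end, the ketene at the other, and the pyridine ring as a branch on C2. The new double bond is drawn with the methoxy group and the pyridine ring on the same side, and C5 is no longer a stereocentre.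

One set of geometries, optimised at B3LYP-D3(BJ)/def2-SVP, serves both levels; the comparison is of electronic energies in the gas phase; each reaction energy is taken between the reactant and the product, each at its lowest located minimum. This step's reaction energy is -1.3 kcal/mol at B3LYP-D3(BJ)/def2-SVP and -2.8 kcal/mol at B3LYP-D3(BJ)/def2-TZVP; that is a shift of -1.5 kcal/mol. For this class (919 counted steps), the median shift is -1.8 kcal/mol and eight of ten fall between -2.9 kcal/mol and -0.7 kcal/mol; this step is among those counted and lies inside that span. On a further step of the class, the estimate of the reaction energy at B3LYP-D3(BJ)/def2-TZVP is the value at B3LYP-D3(BJ)/def2-SVP less 1.8 kcal/mol, allowing 1.1 kcal/mol (how far the span above reaches from its median); such a margin covers the move from one level to the other and says nothing of the error left at the second. Applied to this step, the rule turns -1.3 kcal/mol into -3.1 kcal/mol (less 1.8 kcal/mol), against -2.8 kcal/mol at B3LYP-D3(BJ)/def2-TZVP; 0.3 kcal/mol apart, inside the margin.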